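`CO[C:2]1=[C:9]([Si](C)(C)C)[CH2:8][S:5](=O)(=O)[CH2:1]1>>CO[C:2]([C:9]([Si](C)(C)C)=[CH2:8])=[CH2:1].O=[S:5]=O`

`CO[C:2]1=[C:9](OC(C)C)[CH2:8][S:5](=O)(=O)[CH2:1]1>>CO[C:2]([C:9](OC(C)C)=[CH2:8])=[CH2:1].O=[S:5]=O`

The two reactions drawn here belong to one class: read from left to right, each is a cheletropic loss of sulfur dioxide from a 3-sulfolene to a diene.

One swap separates the two: the trimethylsilyl member carries a trimethylsilyl group on C9, and the isopropoxy member carries an isopropoxy group there, attached through its oxygen. Everything else is shared. Each reactant is a five-membered ring of one sulfur and four carbons. Going round it: S5, with its two oxygens; the methylene C1; C2, with its methoxy group; C9; the methylene C8; and back to S5. C2 and C9 are joined by the ring's double bond.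

In both members two bonds break, C8-S5 and C1-S5, and no new bond forms as drawn. Among the carbons, C8-C9 rises to a double bond, C2-C1 rises to a double bond, and C9-C2 drops to a single bond. The changed group stands directly on C9, an atom in neither breaking bond but one whose two ring carbon-carbon bonds both change order. C9 is next to C8, an end of a breaking bond.

S5 leaves with its two oxygens as sulfur dioxide. The other product is an open-chain diene with C1 and C8 as its methylene ends, the methoxy group on C2 and the member's own group on C9.

At 1.0 kcal/mol or less a gap counts as too close to call; the barriers are given in electronic energy, in the gas phase; one set of geometries, from B3LYP-D3(BJ)/def2-SVP, serves both levels; a barrier means, for both members, the height above the reactant at its lowest located minimum.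

At B3LYP/def2-SVP, the trimethylsilyl member has a barrier of 17.5 kcal/mol and the isopropoxy member one of 18.4 kcal/mol: the two lie 0.9 kcal/mol apart, too close to call.

For the trimethylsilyl member the barrier at B3LYP-D3(BJ)/def2-SVP is 16.4 kcal/mol, for the isopropoxy member it is 18.1 kcal/mol; between the two lies a gap of 1.7 kcal/mol, the trimethylsilyl member being the lower.

Between B3LYP/def2-SVP and B3LYP-D3(BJ)/def2-SVP the two barriers move by -1.1 kcal/mol (the trimethylsilyl member) and -0.3 kcal/mol (the isopropoxy member): the gap (the isopropoxy member's barrier less the trimethylsilyl member's) goes from +0.9 kcal/mol to +1.7 kcal/mol and so moves by 0.8 kcal/mol.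

For the 438 pairs counted in this class, which 294 reactions make up, by size, the median move is 0.6 kcal/mol for a barrier and 0.5 kcal/mol for a gap, and eight gaps of ten move by 1.1 kcal/mol or less; 287 of the pairs have a gap that is called at B3LYP/def2-SVP: at B3LYP-D3(BJ)/def2-SVP the order is kept in 233 of these, turned round in none and too close to call in 54; the class's count takes in this pair too.

With a further pair of the class in view, the gap at B3LYP/def2-SVP stands for the gap at B3LYP-D3(BJ)/def2-SVP, give or take 1.1 kcal/mol in eight cases of ten; against a gap's 0.5 kcal/mol, a barrier's own median move is 0.6 kcal/mol: more, but not twice as much; these numbers leave aside how near either level comes to the truth.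

This pair's gap moves by 0.8 kcal/mol, within the allowance of 1.1 kcal/mol; too close to call at B3LYP/def2-SVP, the pair's order is called at B3LYP-D3(BJ)/def2-SVP: the trimethylsilyl member has the lower barrier.

How often such an estimate holds was counted on some computed cases of the class; for further cases it may hold less often.

The barriers are better taken from ωB97M-V/def2-TZVP, which on the same geometries gives 30.6 kcal/mol for the trimethylsilyl member and 32.4 kcal/mol for the isopropoxy member.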